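`[CH:9]#[N+:5][NH-:6].FC(F)C[C:4]#[CH:7]`

The ring to watch has five atoms, C9, N5, N6, C4 and C7, and the reaction as drawn closes it: `[CH:9]#[N+:5][NH-:6].FC(F)C[C:4]#[CH:7]>>FC(F)C[c:4]1[nH:6][n:5][cH:9][cH:7]1`. As drawn, from left to right, this step is a 1,3-dipolar cycloaddition of a nitrile imine to an alkyne. Here partner A is `[CH:9]#[N+:5][NH-:6]`, which bears N5, N6 and C9, and partner B is `[CH:7]#[C:4]CC(F)F`, which bears C4 and C7.

What do the drawings settle? N5 bears the formal positive charge and N6 the formal negative one. C9 and N6 each carry one hydrogen, C7 carries one hydrogen, and C4 carries a methylene linked to a difluoromethyl group. Two bonds form, C9-C7 and N6-C4, and no bond breaks. C9-N5 and C7-C4 are each drawn as triple bonds in the partners, and both stand inside the new ring in the product. In that product the methylene on C4 sits beside N6, which keeps its hydrogen.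

The drawings leave the saddle point open. How long are the two forming contacts there? The optimised structure has 2.25 Å for C9-C7 and 2.53 Å for N6-C4 at the transition state. The path ends with C9-C7 at 1.42 Å at the product end of the path and N6-C4 at 1.36 Å.

Lengths are one measure, and bonding is another. Bond orders are Wiberg bond orders in the IAO basis and charges are IAO charges, at B3LYP-D3(BJ)/def2-SVP. How much bond does each new contact hold? The bond order of C9-C7 at the transition state, 0.26, is larger than that of N6-C4, 0.17. How far has each one travelled? C9-C7 has covered 19% of the way to its product bond order at the transition state, and N6-C4 has covered 13% of the way to its product bond order. And what of the bonds already present in the partners? The saddle point has N5-N6 with a bond order of 1.48, C9-N5 with a bond order of 2.13 and C7-C4 with a bond order of 2.63.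

Where between the two ends does this structure lie? This is an early transition state. Does any intermediate interrupt the path? In the calculation, the path has a single stage.

How high is the barrier, and how much does the figure depend on the method? Here the level is ωB97X-D/def2-SVP//B3LYP-D3(BJ)/def2-SVP in the gas phase, energies are told in electronic energy and a barrier is measured from the complex of the two partners, save where something else is named. Then, level after level on the same structures (the saddle point and the minima on both sides, from B3LYP-D3(BJ)/def2-SVP), the barrier in electronic energy above the complex of the two partners in the gas phase reads 10.1 kcal/mol at B3LYP-D3(BJ)/def2-SVP, 10.3 kcal/mol at B3LYP/6-31G(d), 11.3 kcal/mol at M06-2X/6-31G(d), 12.4 kcal/mol at ωB97M-V/def2-TZVP and 12.4 kcal/mol at ωB97X-D/def2-SVP.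

What does it cost to bend each partner into shape? The electronic distortion energy of partner B at B3LYP-D3(BJ)/def2-SVP in the gas phase, 5.7 kcal/mol, is smaller than that of partner A, 10.4 kcal/mol. Set against that cost is an electronic interaction energy of -11.7 kcal/mol between the two distorted partners at the transition state at B3LYP-D3(BJ)/def2-SVP in the gas phase. Which pairing of frontier orbitals offers the narrower gap? The gap from the HOMO of partner A to the LUMO of partner B at B3LYP-D3(BJ)/def2-SVP, 7.2 eV, and the gap from the HOMO of partner B to the LUMO of partner A at B3LYP-D3(BJ)/def2-SVP, 7.1 eV, are about the same.

And where does the step end? The calculation arrives at a reaction energy that comes to -114.2 kcal/mol between the minima at the two ends of the path, in electronic energy at ωB97X-D/def2-SVP//B3LYP-D3(BJ)/def2-SVP in the gas phase. On the same geometries the more reliable ωB97M-V/def2-TZVP gives this step a reaction energy of -107.2 kcal/mol.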